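The ring of atoms to watch in `Clc1ccccc1[N:2]=[N+:4]=[N-:9].C[C:1](C)=[CH2:8]>>C[C:1]1(C)[N:9]=[N:4][N:2](c2ccccc2Cl)[CH2:8]1` has five members at the saddle point: N2, N4 and N9 of the azide, and C1 and C8 of the alkene. On the left stands an aryl azide, a chain of three nitrogens: N2 carries the aromatic ring, N4 bears the formal plus charge, and N9, at the free end, bears the formal minus charge. The aromatic ring has a chlorine on the carbon next to the one that holds N2, and ring and chlorine stay untouched through the step. The partner is an alkene with two methyl groups on C1 and two hydrogens on C8, so one end of the double bond is a methylene end and the other carries no hydrogen at all.

Now the right-hand side. The product holds a new ring of five atoms, three nitrogens in a row and two carbons. Walk round it: N2 still holds the aromatic ring and is now bonded to C8; C8 is bonded to C1; C1 still has both methyl groups and is now bonded to N9; N9 is double-bonded to N4; and N4 is joined to N2 by a single bond. The orientation can be read straight from the drawing: the nitrogen with the aromatic ring ends up on the methylene carbon, and the free end of the azide ends up on the carbon with the two methyl groups. N9-N4 is drawn as a double bond on both sides of the arrow. No hydrogen moves, no atom is lost, and the product as drawn bears no formal charge. Two molecules go in and one comes out. How high is the pass on the way to that ring?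

Each number in a solvent rests on single points at the gas-phase geometries, in electronic energy at B3LYP-D3(BJ)/def2-SVP, and is set against the gas phase; the barrier is counted from the complex of the two partners; up to 0.5 kcal/mol counts as about the same. The calculation gives this step a barrier of 21.1 kcal/mol in the gas phase. Acetonitrile lowers the barrier by 0.2 kcal/mol in the conductor-like model and lowers it by 1.2 kcal/mol in SMD: the first counts as about the same as in the gas phase. Toluene lowers the barrier by 0.1 kcal/mol in the conductor-like model and lowers it by 1.2 kcal/mol in SMD: the first counts as about the same as in the gas phase. Between the two solvents in the conductor-like model the barrier differs by 0.1 kcal/mol, which counts as about the same. By charge is meant the IAO charge. The labelled atoms are the three azide nitrogens N2, N4 and N9 and the two alkene carbons C1 and C8: N2-C8 forms, N9-C1 forms, N2-N4 drops to a single bond and C8-C1 drops to a single bond. Signs aside, the labelled atoms bear 0.28 e less charge at the transition state than at the reactant end of the path. Of every 100 steps computed alike whose labelled atoms bear over 0.10 e less charge, signs aside, at the transition state, acetonitrile in the conductor-like model lowers the barrier in 31, leaves it about the same in 36 and raises it in 33: this step is one of the 36 with about the same barrier; in SMD acetonitrile lowers this step's barrier.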